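Take the bonds that have to be made and broken in this reaction: `c1cncc([C:6]2=[CH:2][C@H:9]3O[C@@H:3]2[CH:4]=[CH:1]3)c1>>[CH:1]#[CH:4].c1cncc(-[c:6]2[cH:3]o[cH:9][cH:2]2)c1`. C3-C4 and C9-C1 are the two that break, and no bond forms between atoms that were apart. What happens to the rest? C3-C6 rises to a double bond, C2-C9 rises to a double bond, C6-C2 drops to a single bond, and C1-C4 becomes a triple bond.

Now read the reactant at the blackboard. It is a bicyclic molecule: a six-membered carbon ring spanned by a single oxygen bridge. The bridgeheads are C3 and C9, each carrying one hydrogen and the oxygen. Two carbon bridges join them. One runs through C6 and C2, an alkene that bears the pyridine ring on C6. The other runs through C4 and C1, an alkene with a hydrogen on each carbon. Notice that the bridgeheads differ as drawn: C3 stands next to the substituted carbon C6, and C9 stands next to C2, which carries a hydrogen.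

What leaves? The bridge of C4 and C1, cut at both ends, departs as ethyne with its two hydrogens. What stays? The oxygen keeps both its bonds to the bridgeheads, so C3, C6, C2, C9 and the oxygen make up the furan of the product.

How do the electrons get there? Draw curly arrows: the pair of C3-C4 moves into C3-C6, one pair of C6-C2 moves into C2-C9, and the pair of C9-C1 moves into C1-C4. The arrows run round a closed loop, and every carbon in it ends with the right count of bonds. The pyridine ring takes part in none of this: its own bonds and its link to C6 stay as drawn.

How high is the climb for all this?

Energies are electronic, at B3LYP-D3(BJ)/def2-SVP; the barrier is counted from the minimum at the reactant end of the path; each number in a solvent rests on single points at the gas-phase geometries and is set against the gas phase; 0.5 kcal/mol or less counts as about the same. For this loss of ethyne the calculation finds a barrier of 36.9 kcal/mol in the gas phase. Acetonitrile leaves the barrier unchanged to the tenth of a kcal/mol in the conductor-like model and raises it by 1.2 kcal/mol in SMD: the first counts as about the same as in the gas phase. Toluene leaves the barrier unchanged to the tenth of a kcal/mol in the conductor-like model and raises it by 1.6 kcal/mol in SMD: the first counts as about the same as in the gas phase. Acetonitrile and toluene leave the barrier about where the other does, 0.0 kcal/mol apart, both in the conductor-like model. Charges are IAO charges. The labelled atoms are the bridgeheads C3 and C9, the alkene carbons C6 and C2, and C1 and C4, the carbons that leave as ethyne; C3-C4 and C9-C1 break, C3-C6 and C2-C9 rise to double bonds, C6-C2 drops to a single bond, and C1-C4 becomes a triple bond. At the transition state the labelled atoms bear about as much charge, signs aside, as at the reactant end of the path. Take 100 steps computed alike whose labelled atoms bear about as much charge, signs aside, at the transition state: acetonitrile in the conductor-like model lowers the barrier in 51 of them, leaves it about the same in 33 and raises it in 16; this step is among the 33 with about the same barrier; in SMD acetonitrile raises this step's barrier.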